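`C[C:3]1=[CH:2][CH2:8][S:1](=O)(=O)[CH2:6][CH:10]=[C:9]1C#N>>C/[C:3]([CH:2]=[CH2:8])=[C:9](\C#N)[CH:10]=[CH2:6].O=[S:1]=O`

`C[C:3]1=[CH:2][CH2:8][S:1](=O)(=O)[CH2:6][CH:10]=[C:9]1C>>C/[C:3]([CH:2]=[CH2:8])=[C:9](\C)[CH:10]=[CH2:6].O=[S:1]=O`

The pair shown is made of two reactions of a single class: from left to right as drawn, a cheletropic loss of sulfur dioxide from a 2,7-dihydrothiepine 1,1-dioxide to a hexa-1,3,5-triene whose middle double bond is cis along the chain each time.

Same in both: the left-hand side is one molecule, a seven-membered ring made of S1, C8, C2, C3, C9, C10 and C6, with two oxygens on S1 and a methyl group on C3. The right-hand side is two molecules: sulfur dioxide, which is S1 with its two oxygens, and an open chain of six carbons running C8, C2, C3, C9, C10, C6, with the methyl group on C3. The bond changes are shared as well. C8-S1 breaks and C6-S1 breaks. C8-C2, C3-C9 and C10-C6 each rise to a double bond. C2-C3 and C9-C10 each drop to a single bond.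

One group differs: C9 carries a cyano group in the cyano member and a methyl group in the methyl member. On each side of each reaction that group stands on C9, an atom whose bonds change, in C3-C9 and C9-C10. Along the chain, C10 lies between C9 and C6, and C3 and C2 lie between C9 and C8.

Reaction energies are ranked with their signs, the more negative being the lower, and not ranked at 1.0 kcal/mol or less apart; a reaction energy is, for both members, the difference between the separate, relaxed molecules of the two sides, left-hand side subtracted from right-hand side; only the medium changes; the reaction energies stay electronic and at B3LYP-D3(BJ)/def2-SVP; in the solvent model no structure is relaxed again: reactants and products stand as optimised in the gas phase.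

In the gas phase the reaction energy of the cyano member is 10.4 kcal/mol and that of the methyl member 16.4 kcal/mol: a difference of 6.0 kcal/mol, and the cyano member lies lower.

In a conductor-like polarizable continuum model of toluene, 12.0 kcal/mol is computed as the reaction energy of the cyano member, 18.2 kcal/mol as that of the methyl member; the cyano member's reaction energy is the lower of the two, by 6.2 kcal/mol.

The difference, the methyl member's reaction energy less the cyano member's, is what a formal exchange would cost or give: the methyl member's reaction forwards together with the cyano member's backwards.

The shifts from the gas phase to the conductor-like model of toluene are +1.6 kcal/mol (the cyano member) and +1.8 kcal/mol (the methyl member): the difference goes from +6.0 kcal/mol to +6.2 kcal/mol, a change of 0.2 kcal/mol.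

For this class the count runs over 128 pairs, which draw on 92 reactions: 0.2 kcal/mol is the median size of a difference's change, 1.6 kcal/mol that of a reaction energy's shift; in eight pairs out of ten the change is 0.4 kcal/mol or less; 82 pairs can be ranked in the gas phase, and in the conductor-like model of toluene the ranking is unchanged in 75, reversed in none and lost, as too close, in 7; this pair is part of that count.

Looking ahead to the next pair of this class, take the difference as it stands in the gas phase and use that value in the conductor-like model of toluene: eight pairs out of ten stay within 0.4 kcal/mol; the lower member stays the lower in 75 of 82 pairs that can be ranked; for a single reaction energy the median shift is 1.6 kcal/mol, two times the difference's 0.2 kcal/mol or more; the accuracy of the continuum model is not what these counts test.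

Held against that rule, this pair's difference changes by 0.2 kcal/mol, within the rule's 0.4 kcal/mol; in the gas phase as in the conductor-like model of toluene, the lower reaction energy belongs to the cyano member.

How often such an estimate holds was counted on some computed cases of the class; for further cases it may hold less often.

On the same geometries the more reliable ωB97M-V/def2-TZVP gives gas-phase reaction energies of +18.4 kcal/mol for the cyano member and +25.1 kcal/mol for the methyl member.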